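`CN(C)[C@H]1[C@H](C#N)[C@H:7]2[N:1]=[N:2][C@:6]1(C)[N:3]=[N:9]2`

I start with what the drawing gives me. C6 carries a methyl group and sits next to the ring carbon with the dimethylamino group. C7 carries a hydrogen and sits next to the ring carbon with the cyano group. Two nitrogen bridges join C6 to C7: one runs through N1 and N2, the other through N3 and N9. A third link between them is the pair of substituted ring carbons. The reaction as drawn is `CN(C)[C@H]1[C@H](C#N)[C@H:7]2[N:1]=[N:2][C@:6]1(C)[N:3]=[N:9]2>>CN(C)[C@H]1[C@H](C#N)[CH:7]=[N:1][N:2]=[C:6]1C.[N:9]#[N:3]`. C6-N3 breaks. N9-C7 breaks. N3 and N9 leave as `N#N`, and the ring remains as `CC1=NN=C[C@@H](C#N)[C@@H]1N(C)C`. The step drawn here, read from left to right, is a retro-Diels-Alder loss of dinitrogen from the bicyclic adduct of an azine and an alkene.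

What should happen? The forecaster judged the two breaking bonds to be weak single bonds, so the barrier should be low. The forecaster reasoned that the new triple bond of dinitrogen would give a strong driving force, so the transition state should sit early. The forecaster reasoned that a quaternary C6 could carry partial positive or radical character better than C7. It expected C6-N3 to lengthen before N9-C7. The forecaster concluded that the driving force would leave no room for an intermediate, so the path should run in one stage.

Now I follow the path, and I fix my terms. The level is B3LYP-D3(BJ)/def2-SVP in the gas phase, the energies are given in electronic energy and a barrier is counted from the minimum at the reactant end of the path, unless something else is named. Also, the charges are IAO charges and the bond orders are of Wiberg's kind, in the IAO basis.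

C6 and C7 are the two atoms to watch. I take C6-N3 and N9-C7 at the opening of the stretch. At 2% of the stretch of the path in which the bonds change, the electronic energy at B3LYP-D3(BJ)/def2-SVP in the gas phase is 1.6 kcal/mol above the minimum at the reactant end of the path, with C6-N3 at 1.55 Å (bond order 0.89), N9-C7 at 1.53 Å (0.91).

Where does the transition state lie? The blind forecast that the transition state would be early does not hold: at the transition state the two breaking bonds stand, on average, at 41% of their change in bond order; under 40% counts as early and over 60% as late, so it is central; the per cent of the stretch measures something else, the place on the way. C6-N3 and N9-C7 are about equally far along at the transition state.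

Do C6-N3 and N9-C7 change together or one after the other? The blind forecast that C6-N3 would change before N9-C7 along the path does not hold: along the path C6-N3 and N9-C7 change together. C6-N3 is half changed at 34% of the stretch of the path in which the bonds change, and N9-C7 is half changed at 34% of that stretch.

Next, the height of the climb. It comes out as an 11.2 kcal/mol barrier above the minimum at the reactant end of the path, in electronic energy at ωB97M-V/def2-TZVP//B3LYP-D3(BJ)/def2-SVP in the gas phase. Beside it stands an 8.7 kcal/mol barrier above the minimum at the reactant end of the path, in electronic energy at B3LYP-D3(BJ)/def2-SVP in the gas phase. The blind forecast of 18.0 kcal/mol for the barrier in electronic energy above the minimum at the reactant end of the path at B3LYP-D3(BJ)/def2-SVP in the gas phase lies 9.3 kcal/mol over the calculated value.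

I settle the shape of the path next. The blind forecast that the path would run in one stage holds: the path runs in one stage.

I move on along the path and read C6-N3 and N9-C7 once more. At 51% of the stretch of the path in which the bonds change, the electronic energy at B3LYP-D3(BJ)/def2-SVP in the gas phase is 1.3 kcal/mol above the minimum at the reactant end of the path, with C6-N3 at 2.03 Å (bond order 0.26), N9-C7 at 2.04 Å (0.27).

The point at 51% of that stretch is not the path's end: its energy stands 36.4 kcal/mol above the minimum at the product end of the path. The calculation gives a reaction energy of -35.1 kcal/mol between the minima at the two ends of the path, in electronic energy at B3LYP-D3(BJ)/def2-SVP in the gas phase.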